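`C[C:1](C)=[S+:3][O-:9].c1coc([C:2]#[CH:4])n1`

Two methyl groups sit on C1 of the sulfine `C[C:1](C)=[S+:3][O-:9]`. C1 carries no hydrogen, and its neighbours are the two methyl carbons and S3. S3 bears a formal positive charge and is bonded to O9, which bears a formal negative charge and has no other neighbour. The alkyne `[CH:4]#[C:2]c1ncco1` has a hydrogen on its terminal carbon C4, while its other alkyne carbon, C2, bears an oxazole ring. That ring has five members: three carbons, one oxygen and one nitrogen. C2 is attached to the ring carbon that lies between the ring oxygen and the ring nitrogen, so both of these ring atoms stand two bonds from C2. The two molecules combine as `C[C:1](C)=[S+:3][O-:9].c1coc([C:2]#[CH:4])n1>>C[C:1]1(C)[S:3][O:9][C:2](c2ncco2)=[CH:4]1`. The step drawn here, read from left to right, is a 1,3-dipolar cycloaddition of a sulfine (a thiocarbonyl oxide) to an alkyne. Two bonds form in this step, and each joins an end of one partner to an end of the other. C1-C4 forms between the carbon with the two methyl groups and the alkyne carbon with the hydrogen. O9-C2 forms between the negatively charged oxygen and the alkyne carbon with the oxazole ring. C1-S3, drawn as a double bond in `C[C:1](C)=[S+:3][O-:9]`, drops to a single bond. C4-C2, drawn as a triple bond in `[CH:4]#[C:2]c1ncco1`, drops to a double bond. The formal charges on S3 and O9 are absent from the drawn product `C[C:1]1(C)[CH:4]=[C:2](c2ncco2)[O:9][S:3]1`, which is neutral at every atom. Its new ring has five members and runs from C1 through S3, O9, C2 and C4 back to C1. In that ring C1 still carries both methyl groups and is bonded to S3 and C4 by single bonds. C2 carries the oxazole ring and O9, and its double bond goes to C4, which keeps its hydrogen. The oxazole ring and the methyl groups are drawn unchanged on both sides of the arrow. At the saddle point the reacting atoms C1, S3, O9, C2 and C4 form a ring of five atoms. Energies are electronic, at B3LYP-D3(BJ)/def2-SVP in the gas phase, counted from the complex of the two partners; how far a bond has come means the share made of its change in Wiberg bond order between the path's two ends. 21.3 kcal/mol up to the saddle point, -51.9 kcal/mol from end to end of the path. The saddle point has C1-C4 at 2.02 Å (bond order 0.45) and O9-C2 at 2.56 Å (bond order 0.17). There the two forming bonds have come 30% of their way on the mean; in its class, 405 steps computed alike, the median is 30% and eight of ten lie between 28% and 31%: this step lies at that median. Up to a reaction energy of -57.5 kcal/mol, their median, these steps make up the more downhill half, with saddle points at a median of 29%; the other half at 30%: within a point of each other: in this class the two halves do not part; this step is of the less downhill half. From class to class: of the 87 classes computed alike, the third whose median reaction energies are the most downhill (-107.9 kcal/mol to -31.5 kcal/mol) has its classes' saddle points at a median of 27%, the middle third 39%, the third at the uphill end (-9.5 kcal/mol to +39.7 kcal/mol) 51%; this step's class, at -57.5 kcal/mol, is of the first third; for related steps textbooks know this direction, the more downhill the earlier the saddle point, as the Hammond postulate. Within 2 points of the median of this step's class: there lie eight of ten or more of its steps, and so much a next step of the class has to allow for. Oxidised sulfur needs a larger basis than def2-SVP. With the geometries unchanged, a better level, ωB97M-V/def2-TZVP, gives this step a barrier of 29.0 kcal/mol and a reaction energy of -44.5 kcal/mol. At ωB97M-V/def2-TZVP the median reaction energy for this step's class would be about -50 kcal/mol in place of -57.5 kcal/mol.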